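`C=C[N:9]=[N+:5]=[N-:6].c1ccc(C[C:3]#[CH:1])nc1`

The azide carries a vinyl group on N9, the nitrogen at its substituted end, and N6 stands at its free end with N5 between them. The alkyne has a hydrogen on C1, and C3 carries a methylene group that leads to a pyridine ring, attached next to the ring nitrogen.

The step as drawn is `C=C[N:9]=[N+:5]=[N-:6].c1ccc(C[C:3]#[CH:1])nc1>>C=C[n:9]1[n:5][n:6][cH:1][c:3]1Cc1ccccn1`. The new bonds are N9-C3 and N6-C1, and the vinyl group and the methylene group end up on neighbouring ring atoms. The product holds a five-membered ring. The step drawn here, read from left to right, is a 1,3-dipolar cycloaddition of an azide to an alkyne.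

What barrier should such a pair have? The forecaster reasoned that the vinyl group on N9 would have only a mild effect on the rate. The forecaster thought that the pyridylmethyl group on C3 would act as an ordinary alkyl substituent. The forecaster judged that having the two groups side by side on the ring would make this the harder of the two possible orientations. It concluded that the barrier should sit at the upper side of what unactivated terminal alkynes need with organic azides. The forecaster expected a strongly exothermic step from the change of an azide and a triple bond into a triazole ring.

How high is the saddle point in the calculation? The setting, unless another is named: electronic energy, ωB97M-V/def2-TZVP//B3LYP-D3(BJ)/def2-SVP, the gas phase, with a barrier measured from the separated molecules. The two partners face a 19.1 kcal/mol barrier at ωB97M-V/def2-TZVP//B3LYP-D3(BJ)/def2-SVP in the gas phase, in electronic energy, above the separated molecules. The blind forecast of 26.0 kcal/mol for the barrier in electronic energy above the separated molecules at ωB97M-V/def2-TZVP//B3LYP-D3(BJ)/def2-SVP in the gas phase was 6.9 kcal/mol too high.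

Does that number change with the starting point? The two partners also form a complex at the reactant end of the path, and that minimum is a zero of its own. From that minimum the calculation finds a 23.9 kcal/mol barrier at ωB97M-V/def2-TZVP//B3LYP-D3(BJ)/def2-SVP in the gas phase, in electronic energy, above the complex of the two partners.

What happens if the structures stay and the method for the energy changes? Keeping the structures of the saddle point and of the minima on both sides as B3LYP-D3(BJ)/def2-SVP gave them, the barrier in electronic energy above the separated molecules in the gas phase is 11.9 kcal/mol at B3LYP-D3(BJ)/def2-SVP, 19.2 kcal/mol at M06-2X/6-311+G(d,p), 16.9 kcal/mol at M06-2X/6-31G(d), 18.4 kcal/mol at ωB97X-D/6-311+G(d,p) and 19.1 kcal/mol at ωB97M-V/def2-TZVP. Each of the other methods can now be set beside the method of the geometry, one at a time. Set against B3LYP-D3(BJ)/def2-SVP, M06-2X/6-311+G(d,p)//B3LYP-D3(BJ)/def2-SVP raises the barrier, counted from the separated molecules, by 7.3 kcal/mol; both barriers are in electronic energy in the gas phase. In the same way, set against B3LYP-D3(BJ)/def2-SVP, M06-2X/6-31G(d)//B3LYP-D3(BJ)/def2-SVP raises the barrier, counted from the separated molecules, by 5.0 kcal/mol; both barriers are in electronic energy in the gas phase. The third comparison runs likewise: set against B3LYP-D3(BJ)/def2-SVP, ωB97X-D/6-311+G(d,p)//B3LYP-D3(BJ)/def2-SVP raises the barrier, counted from the separated molecules, by 6.5 kcal/mol; both barriers are in electronic energy in the gas phase.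

Where does the step lead? The step yields a reaction energy of -72.6 kcal/mol at ωB97M-V/def2-TZVP//B3LYP-D3(BJ)/def2-SVP in the gas phase, in electronic energy, between the separate, relaxed molecules of the two sides. On the reaction energy, the blind forecast of -58.0 kcal/mol for the reaction energy in electronic energy between the separate, relaxed molecules of the two sides at ωB97M-V/def2-TZVP//B3LYP-D3(BJ)/def2-SVP in the gas phase was 14.6 kcal/mol too high. The path spans a reaction energy of -67.8 kcal/mol at ωB97M-V/def2-TZVP//B3LYP-D3(BJ)/def2-SVP in the gas phase, in electronic energy, between the minima at the two ends of the path. The method of the geometry gives a reaction energy of -66.9 kcal/mol at B3LYP-D3(BJ)/def2-SVP in the gas phase, in electronic energy, between the minima at the two ends of the path.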